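Notes to self on the fragmentation `C[C:1](=O)/[C:2](N)=[C:7](/N)[OH:4]>>C[C:1](=O)[OH:4].N[C:7]#[C:2]N`.

The forecaster thought at once of a four-center fragmentation. That much can be read off the drawing. In `C[C:1](=O)/[C:2](N)=[C:7](/N)[OH:4]` the hydroxyl oxygen O4 sits on C7, C7 is double-bonded to C2, and C2 carries the acetyl carbon C1. To reach `C[C:1](=O)[OH:4]` and `N[C:7]#[C:2]N`, the C1-O4 bond forms, the C2-C1 bond breaks and the C7-O4 bond breaks. The reacting atoms C1, C2, C7 and O4 make a ring of four atoms at the transition state. Each of C2 and C7 bears an amino group, and C1 bears a methyl group and the carbonyl oxygen.

Now the reasoning behind the guesses. The forecaster pictured the step as a formal retro two-plus-two process. It reasoned that thermal four-center processes of this type are poorly matched in orbital terms, so the barrier should be large. The forecaster argued that the amino groups push electron density into the double bond, and it thought that this would make O4 reluctant to leave C7. It also expected those groups to stabilize the reactant more than the alkyne. The forecaster judged the alkyne with two amino groups to be a high-energy species, so the step should be strongly uphill. From that the forecaster inferred a late saddle point, using the usual relation between thermodynamics and transition-state geometry. For the lengths, the forecaster expected the new carbon-oxygen bond to be stretched only a bit beyond a normal single bond. The departing carbon-oxygen bond was expected to be long, since the forecaster thought it had to give up partial double-bond character and sever completely.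

On to the calculation, geometry before energy. For reference, the starting minimum has C7-O4 at 1.34 Å at the reactant end of the path and C2-C1 at 1.45 Å. The calculation gives, for the four-membered ring at the saddle point, 1.59 Å for C1-O4 and 1.58 Å for C2-C1 and 2.11 Å for C7-O4 at the transition state. The acid end of the path has C1-O4 at 1.35 Å at the product end of the path.

How far has each bond gone? A convention to keep straight: charges are IAO charges and bond orders are Wiberg bond orders in the IAO basis, at B3LYP-D3(BJ)/def2-SVP. The calculation gives a bond order of 0.66 for C1-O4 at the transition state and a bond order of 0.25 for C7-O4. For the carbon-carbon bond that has to go, the bond order of C2-C1 at the transition state, 0.79, is larger than that of C7-O4, 0.25. In terms of progress, C7-O4 has made 78% of its change in bond order at the transition state, and C1-O4 has made 61% of its change in bond order. For the third bond, C2-C1 has made 32% of its change in bond order. Two orderings are settled by the calculation: C1-O4 is further along than C2-C1 at the transition state, and at the transition state, C2-C1 is less advanced than C7-O4. Over the whole set, on average the three forming and breaking bonds stand at 57% of their change in bond order at the transition state. The alkyne-to-be shows a bond order of 1.66 for C7-C2.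

Charges, for the record. The calculation gives O4 with a charge of -0.45 e at the reactant end of the path and C7 with a charge of 0.35 e. At the saddle point it gives O4 with a charge of -0.58 e at the transition state and C7 with a charge of 0.07 e.

Then the energies. Convention: energies are given in electronic energy at ωB97M-V/def2-TZVP//B3LYP-D3(BJ)/def2-SVP in the gas phase, unless something else is named, and a barrier is counted from the minimum at the reactant end of the path. The calculation gives a 70.6 kcal/mol barrier in electronic energy above the minimum at the reactant end of the path at ωB97M-V/def2-TZVP//B3LYP-D3(BJ)/def2-SVP in the gas phase. Across the step it gives a reaction energy of 32.4 kcal/mol in electronic energy between the minima at the two ends of the path at ωB97M-V/def2-TZVP//B3LYP-D3(BJ)/def2-SVP in the gas phase.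

Item by item now. On the barrier: the blind forecast of 65.0 kcal/mol for the barrier in electronic energy above the minimum at the reactant end of the path at ωB97M-V/def2-TZVP//B3LYP-D3(BJ)/def2-SVP in the gas phase came out 5.6 kcal/mol too low. On the position of the saddle point: the blind forecast that the transition state would be late does not hold: the saddle point is central. On the forming bond: the blind forecast of 1.60 Å for C1-O4 at the transition state came out 0.01 Å too long, which counts as a hit. On the breaking carbon-oxygen bond: the forecast of 1.95 Å for C7-O4 came out 0.16 Å too short.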